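Consider the reactant end of the path, where no bond has started to change. The reaction as drawn is `CC(C)/[CH:2]=[S+:9]/[O-:8].C[C:6](C)=[CH:4]C=O>>CC(C)[C@@H:2]1[S:9][O:8][C:6](C)(C)[C@H:4]1C=O`. As drawn, from left to right, this step is a 1,3-dipolar cycloaddition of a sulfine (a thiocarbonyl oxide) to an alkene.

The sulfine partner offers three reacting atoms in a chain: C2 is doubly bonded to S9, and S9 is singly bonded to O8. As drawn, S9 carries a formal positive charge and O8 a formal negative charge. C2 bears one hydrogen and an isopropyl group, joined to it through the branching carbon of that group.

The other partner is an unsaturated aldehyde. Its reacting atoms are the two carbons of the carbon-carbon double bond, C4 and C6. C6 bears two methyl groups and no hydrogen. C4 bears one hydrogen and the formyl group, whose carbon is bonded directly to C4. The formyl group stands outside the reacting atoms, and its carbon-oxygen double bond is drawn identically on the two sides of the arrow.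

Reading across the arrow, two bonds form, each joining one end of the sulfine to one end of the carbon-carbon double bond. C2-C4 is a new bond between two carbons, and O8-C6 is a new bond between oxygen and carbon. The sulfine carbon thus meets the carbon bearing the formyl group, and the sulfine oxygen meets the carbon bearing the two methyl groups. C2-S9 drops to a single bond, and C4-C6 drops to a single bond. S9-O8 is drawn as a single bond on both sides, and the product shows no formal charge on S9 or O8.

The product is one neutral molecule whose ring runs from C2 through S9, O8, C6 and C4 back to C2. The isopropyl group remains on C2, the formyl group on C4 and the two methyl groups on C6. S9 and O8 carry no substituents beyond their ring neighbours. C2 and C4 are drawn as stereocentres with a defined configuration.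

At the saddle point, C2, C4, C6, O8 and S9 form a ring of five atoms, and the arrangement there is exo, with the carbonyl of the formyl group s-trans to the reacting C4-C6 double bond.

Energies are electronic, at B3LYP-D3(BJ)/def2-SVP in the gas phase, counted from the complex of the two partners; how far a bond has come means the share made of its change in Wiberg bond order between the path's two ends. 14.5 kcal/mol up to the saddle point, -28.0 kcal/mol from end to end of the path. The saddle point has C2-C4 at 2.30 Å (bond order 0.33) and O8-C6 at 2.06 Å (bond order 0.35). On the mean the two forming bonds have come 35% of their way at the saddle point; the 299 steps of its class computed alike show a median of 37%, eight of ten between 33% and 39%: this step lies inside that span. Up to a reaction energy of -30.6 kcal/mol, their median, these steps make up the more downhill half, with saddle points at a median of 36%; the other half at 38%: in this class the bonds have come less far at the saddle points of the more downhill steps; this step is of the less downhill half. Beside two other classes computed alike, from the most downhill on, each with its median reaction energy and the median of how far the bonds have come at its saddle points: a 1,3-dipolar cycloaddition of a sulfine (a thiocarbonyl oxide) to an alkyne, 405 steps: -57.5 kcal/mol, 30%; this step's class, 299 steps: -30.6 kcal/mol, 37%; a Nazarov cyclisation, 34 steps: -2.8 kcal/mol, 45%. Within 4 points of the median of this step's class: there lie eight of ten or more of its steps, and so much a next step of the class has to allow for; less far the more downhill that next step is. Oxidised sulfur needs a larger basis than def2-SVP. With the geometries unchanged, a better level, ωB97M-V/def2-TZVP, gives this step a barrier of 21.5 kcal/mol. At ωB97M-V/def2-TZVP the median reaction energy for this step's class would be about -27 kcal/mol in place of -30.6 kcal/mol. At ωB97M-V/def2-TZVP the median reaction energy for the 1,3-dipolar cycloaddition of a sulfine to an alkyne would be about -50 kcal/mol in place of -57.5 kcal/mol.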